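The first partner, `CC(=O)[C:7]#[N+:2][O-:3]`, has an acetyl group on C7, and C7 is triply bonded to N2 as drawn. The carbonyl carbon of the acetyl group stands right next to C7, so C7 is flanked by that group and by N2. N2 carries a formal positive charge and is bonded to O3, which carries a formal negative charge. The second partner, `C/[CH:8]=[N:1]/C`, is an imine: C8 bears a methyl group and a hydrogen, N1 bears a methyl group, and a double bond joins C8 and N1.

The drawn reaction is `CC(=O)[C:7]#[N+:2][O-:3].C/[CH:8]=[N:1]/C>>CC(=O)[C:7]1=[N:2][O:3][C@H:8](C)[N:1]1C`. The step drawn here, read from left to right, is a 1,3-dipolar cycloaddition of a nitrile oxide to an imine.

Two bonds form, C7-N1 and O3-C8. Each joins an atom of one partner to an atom of the other. N1, with its methyl group, ends up on the carbon that holds the acetyl group, and O3 ends up on the carbon that holds the methyl group and the hydrogen. The product contains a ring of five atoms. In that ring N1-C8 drops to a single bond, and the bond between C7 and N2 is drawn double.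

The path from the two partners to that ring now has to be walked. Two conventions hold for all that comes. Energies are given in electronic energy at B3LYP-D3(BJ)/def2-SVP in the gas phase, unless something else is named, and a barrier is counted from the complex of the two partners. The charges are IAO charges and the bond orders are of Wiberg's kind, in the IAO basis.

Where on the way does the transition state lie? The transition state comes at 21% of the stretch of the path in which the bonds change.

How high is that transition state? The calculation finds a 12.9 kcal/mol barrier in electronic energy above the complex of the two partners at B3LYP-D3(BJ)/def2-SVP in the gas phase. Beside it stands a 15.6 kcal/mol barrier in electronic energy above the complex of the two partners at ωB97M-V/def2-TZVP//B3LYP-D3(BJ)/def2-SVP in the gas phase.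

How far have the two forming bonds changed by then? The two forming bonds have made 22% of their change in bond order at the transition state, on average: by that measure (under 40% early, over 60% late) it is early; where it lies on the way, in per cent of the stretch, is another measure.

Do C7-N1 and O3-C8 change together, or one after the other? Along the path O3-C8 lags behind C7-N1.

At which place on the path does each of the two bonds reach the midpoint of its change? C7-N1 is half changed at 29% of the stretch of the path in which the bonds change, and O3-C8 is half changed at 67% of that stretch. The path runs in two stages through a single transition state, with no minimum between them.

Take C7-N1 and O3-C8 again, the two bonds that close the ring. At 50% of the stretch of the path in which the bonds change the electronic energy at B3LYP-D3(BJ)/def2-SVP in the gas phase is 4.5 kcal/mol below the complex of the two partners, with C7-N1 at 1.47 Å (bond order 0.95), O3-C8 at 2.32 Å (0.30).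

O3 and C8 are the atoms to watch next. At 100% of that stretch the energy is -24.4 kcal/mol, with C7-N1 at 1.42 Å (bond order 1.04), O3-C8 at 1.46 Å (0.89).

The point at 100% of that stretch is not the path's end: its energy stands 3.1 kcal/mol above the minimum at the product end of the path. The step has a reaction energy of -27.5 kcal/mol in electronic energy between the minima at the two ends of the path at B3LYP-D3(BJ)/def2-SVP in the gas phase.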